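`N[C@H:7](C1CC1)[C:9]#[N:5]`

What happens to the barrier of this step when the calculation changes, and what can I allow for on a next step like it?

Start with the drawing, where C7 carries an amino group, a hydrogen and a cyclopropyl group beside the cyano group: `N[C@H:7](C1CC1)[C:9]#[N:5]>>N[C@H:7](C1CC1)[N+:5]#[C-:9]`. Sorted by what happens to the bonds, this step stands with steps that start from one molecule, from two public data sets, recomputed alike, in which likewise a carbon-nitrogen bond forms and a carbon-carbon bond breaks. In the steps of one class the same bonds change and the same ones share an atom; the members have at most 10 non-hydrogen atoms.

The reactant, `[N:5]#[C:9][C@H:7](N)C1CC1`, has seven non-hydrogen atoms. In the cyano group, C9 is the carbon, bound to C7 and triple-bonded to N5, and N5 is the terminal atom, with no formal charge. C7 is a stereocentre, drawn with a defined configuration. The amino nitrogen bears two hydrogens and no formal charge. The cyclopropyl group is a three-membered carbon ring, joined through one of its carbons. Two bonds change, and both of them are at C7: C7-C9 breaks, and C7-N5 forms. C9 and N5 are the two ends of one triple bond, so one end of the group takes over from the other at C7. The product, `[C-:9]#[N+:5][C@H:7](N)C1CC1`, has the new C7-N5 bond and an isocyano group on C7: N5 now bears a formal plus charge and is bound to both C7 and C9, while C9 is terminal with a formal minus charge.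

On geometries from B3LYP-D3(BJ)/def2-SVP throughout: electronic energies in the gas phase, with barriers from the minimum at the reactant end of the path. At B3LYP/def2-SVP this step's barrier is 47.4 kcal/mol, at B3LYP-D3(BJ)/def2-SVP 46.2 kcal/mol: a move by -1.2 kcal/mol. For that change the class's median is -0.3 kcal/mol over 297 steps computed alike; eight of ten lie between -1.0 kcal/mol and +0.4 kcal/mol; this step lies under the lower end of that span. In the median the class hardly moves, by -0.3 kcal/mol: what matters is the allowance; for a next step of this class computed alike, add the class's median to its barrier at B3LYP/def2-SVP and allow 0.7 kcal/mol either way for the barrier at B3LYP-D3(BJ)/def2-SVP: in the class itself that held for eight of ten or more of the steps. This step itself: 47.4 kcal/mol at B3LYP/def2-SVP against 46.2 kcal/mol at B3LYP-D3(BJ)/def2-SVP, 1.2 kcal/mol apart; with the median added 47.1 kcal/mol, 0.9 kcal/mol apart: outside the allowance. This step belongs to the 297 steps counted.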